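Groups at the reacting atoms, straight off the drawing of `[N-:5]=[N+:2]=[O:7].CC(=O)[C:4]1=[CH:9]C(=O)C=CC1=O>>CC(=O)[C@:4]12C(=O)C=CC(=O)[C@H:9]1[N:5]=[N:2][O:7]2`: C4 carries the acetyl group, C9 carries one hydrogen, and each of the two is also bonded to a ring carbonyl carbon. As drawn, from left to right, this step is a 1,3-dipolar cycloaddition of nitrous oxide to an alkene.

Now the partners, for my own later reference. The alkene partner is an acetyl-substituted benzoquinone: a six-membered carbon ring with two ring carbonyl groups opposite each other and two ring double bonds. The double bond that reacts is C4-C9. The other ring double bond has one hydrogen on each of its carbons, carries no labels, and is still there in the product. The acetyl group and both ring carbonyl groups also come through as drawn.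

Nitrous oxide is a three-atom chain with N2 in the middle. N2 bears the formal plus charge and the terminal N5 bears the formal minus charge. O7 is the other terminal atom, drawn double to N2. The product shows no formal charges.

What has to happen, reading left to right: O7-C4 forms, and N5-C9 forms, in the same step. So the oxygen end of the chain lands on the carbon with the acetyl group, and the nitrogen end lands on the carbon with the hydrogen. O7-N2 drops to a single bond, and C4-C9 drops to a single bond. No bond breaks outright. N5-N2 is drawn double on both sides of the arrow.

The new ring in the product runs C4, O7, N2, N5, C9 and back to C4, fused to the old carbon ring through C4-C9. C4 now has four neighbours: the acetyl carbon, a ring carbonyl carbon, C9 and O7. C9 also has four: its hydrogen, a ring carbonyl carbon, C4 and N5. Both are drawn as stereocentres in the product.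

At the transition state, the reacting atoms form a ring of five atoms.

A bond's progress is the share made of its change in Wiberg bond order from end to end of the path; the energies, electronic, in the gas phase, at B3LYP-D3(BJ)/def2-SVP, count from the complex of the two partners. 29.6 kcal/mol up to the saddle point, +8.3 kcal/mol from end to end of the path. At the saddle point O7-C4 measures 2.08 Å (bond order 0.32) and N5-C9 measures 1.86 Å (bond order 0.53). On the mean the two forming bonds have come 45% of their way at the saddle point; the 71 steps of its class computed alike show a median of 42%, eight of ten between 39% and 46%: this step lies at the upper edge of that span. Halved at the median of their reaction energies, +0.9 kcal/mol, these steps show a median of 40% at the saddle points of the half with the lower reaction energies and of 44% in the other half: in this class the bonds have come less far at the saddle points of the steps with the lower reaction energies; this step is of the half with the higher reaction energies. Three classes computed alike, in the order of their median reaction energies, each with that median and with the median of how far the bonds have come at its saddle points: a diimide reduction of an alkene, 222 steps: -71.4 kcal/mol, 21%; a [3,3]-sigmatropic rearrangement of an allylic cyanate or thiocyanate to an isocyanate or isothiocyanate, 162 steps: -29.8 kcal/mol, 38%; this step's class, 71 steps: +0.9 kcal/mol, 42%. For steps of this kind the more reliable ωB97M-V/def2-TZVP puts the reaction energy about 6 kcal/mol lower than B3LYP-D3(BJ)/def2-SVP does, which would make it about +2 kcal/mol for this step. At ωB97M-V/def2-TZVP the median reaction energy for this step's class would be about -5 kcal/mol in place of +0.9 kcal/mol, so over half of the steps counted for it are downhill, not uphill.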